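A: Here are the structures the forecaster saw: `COc1ccc([C@H:3]([C:9]#[CH:6])[O:8][S:2]C)cc1>>COc1ccc([CH:3]=[C:9]=[CH:6][S@@:2](C)=[O:8])cc1`. The forecaster thought that a strong polar bond on sulfur should make this step strongly downhill.

B: What is the step, as drawn?

A: As drawn, from left to right, this step is a [2,3]-sigmatropic rearrangement of a propargylic sulfenate to an allenyl sulfoxide.

B: Walk me through the atoms.

A: On the left, C3 carries the para-methoxyphenyl group, a hydrogen and the alkyne, whose terminal carbon is C6. O8 links C3 to S2, and S2 carries a methyl group. Going to the right, C3-O8 breaks and C6-S2 forms, while O8 stays on S2 and O8-S2 goes from a single to a double bond. The three carbons C3, C9 and C6 end up as an allene.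

B: What did the forecaster make of the transition state?

A: The forecaster concluded that so strongly downhill a step should have an early transition state.

B: And the aryl group on C3?

A: The forecaster argued that it would stabilise the positive charge developing on C3 while C3-O8 stretched. It expected C3-O8 to be well stretched at the transition state and C6-S2 to be still long.

B: Did it reason toward a barrier as well?

A: The forecaster reasoned that the rigid cyclic arrangement should keep the barrier within bounds, and that the aryl group would lower it further.

B: Then on to the calculation. How does the carbon-oxygen bond look?

A: The calculation has C3-O8 measuring 1.44 Å at the reactant end of the path. Next comes C3-O8 measuring 1.97 Å at the transition state. The forecast of 2.00 Å for C3-O8 came out 0.03 Å too long, which counts as a hit.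

B: And the carbon-sulfur contact?

A: The computed path gives C6-S2 measuring 1.85 Å at the product end of the path. It also gives C6-S2 measuring 2.58 Å at the transition state. The forecast of 2.40 Å for C6-S2 came out 0.18 Å too short.

B: Distances alone tell me little. How far have the bonds come?

A: For that we need a convention: by bond order is meant the Wiberg bond order in the IAO basis, by charge the IAO charge, at B3LYP-D3(BJ)/def2-SVP. The saddle point shows a bond order of 0.42 for C3-O8 at the transition state and a bond order of 0.24 for C6-S2. Along the carbon chain and on the sulfur-oxygen link stand a bond order of 1.31 for C9-C3, a bond order of 2.53 for C6-C9 and a bond order of 1.14 for O8-S2.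

B: Put the two drawn bonds on a common scale.

A: C3-O8 has made 56% of its change in bond order, and C6-S2 has made 30% of its change in bond order. At the transition state, C6-S2 is less advanced than C3-O8.

B: And the position of the transition state on the path?

A: The two forming and breaking bonds have made 43% of their change in bond order on average at the transition state. The blind forecast that the transition state would be early does not hold: the transition state is central.

B: Is there a hidden intermediate anywhere along the way?

A: In the calculation, the path runs in one stage.

B: What happens on the sulfur-oxygen pair in terms of charge?

A: The calculation assigns S2 with a charge of 0.32 e at the reactant end of the path and O8 with a charge of -0.50 e. Beside these stand S2 with a charge of 0.61 e at the transition state and O8 with a charge of -0.66 e.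

B: Now the energies. What is the convention there?

A: Unless a number names its own setting, what follows is electronic energy at ωB97M-V/def2-TZVP on geometries from B3LYP-D3(BJ)/def2-SVP in the gas phase, with each barrier counted from the minimum at the reactant end of the path, wherever nothing else is named.

B: How do the two ends of the path compare?

A: The calculation has a reaction energy that comes to -6.3 kcal/mol between the minima at the two ends of the path, in electronic energy at ωB97M-V/def2-TZVP//B3LYP-D3(BJ)/def2-SVP in the gas phase.

B: Does a continuum medium touch the barrier?

A: The barrier, counted from the reactant at its lowest located minimum, moves by 0.5 kcal/mol on the way from the gas phase into the SMD (solvation model based on density) continuum model of acetonitrile, at B3LYP-D3(BJ)/def2-SVP, in electronic energy: the two values count as about the same. The barrier, counted from the reactant at its lowest located minimum, moves by 0.5 kcal/mol on the way from the gas phase into the SMD (solvation model based on density) continuum model of toluene, at B3LYP-D3(BJ)/def2-SVP, in electronic energy: the two values count as about the same.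

B: And how high is the barrier across the functionals and basis sets?

A: With the saddle point and the minima on both sides kept as optimised at B3LYP-D3(BJ)/def2-SVP, the barrier in electronic energy above the minimum at the reactant end of the path in the gas phase comes to 17.9 kcal/mol at B3LYP-D3(BJ)/def2-SVP, 11.9 kcal/mol at B3LYP-D3(BJ)/def2-TZVP, 26.0 kcal/mol at M06-2X/6-311+G(d,p), 14.5 kcal/mol at PBE0-D3(BJ)/def2-TZVP and 21.8 kcal/mol at ωB97M-V/def2-TZVP. The blind forecast of 18.0 kcal/mol for the barrier in electronic energy above the minimum at the reactant end of the path at ωB97M-V/def2-TZVP//B3LYP-D3(BJ)/def2-SVP in the gas phase came out 3.8 kcal/mol too low.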